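`C[C:7](=[C:4](N)N)/[CH:5]=[CH:2]/C`

The ring of atoms in which the bonds change holds four atoms at the saddle point, C4, C7, C5 and C2, and the step runs as drawn: `C[C:7](=[C:4](N)N)/[CH:5]=[CH:2]/C>>C[C:7]1=[CH:5][CH:2](C)[C:4]1(N)N`. A class here gathers steps in which the same bonds change; in this step a carbon-carbon bond forms, a carbon-carbon single bond becomes a double bond and two carbon-carbon double bonds become single bonds; its fellow members are steps that start from one molecule, from a public data set, recomputed here. In the steps of one class the same bonds change and the same ones share an atom; the members have at most 10 non-hydrogen atoms. The reactant is an open-chain conjugated diene of eight non-hydrogen atoms, six carbons and two nitrogens. Its four diene carbons run in the order C4, C7, C5, C2, with a double bond at each end of that chain and a single bond in the middle. C4, one terminal carbon of the diene, bears two amino groups and no hydrogen. C7 bears a methyl group, and C5 bears one hydrogen. C2, the other terminal carbon, bears one hydrogen and a methyl group, and the C5-C2 double bond is drawn trans. C4 and C2 share no bond in the reactant. In the step, C4-C2 forms and joins the two ends of the diene. C4-C7 drops to a single bond, C5-C2 drops to a single bond, and C7-C5 rises to a double bond. The product, an isomer of the reactant, is a cyclobutene: its four-membered ring is new, C4 is now a saturated ring carbon bearing both amino groups, and C2 is a saturated ring carbon bearing the methyl group and one hydrogen. In this class one molecule passes through the saddle point; level, geometries and harmonic frequencies: B3LYP-D3(BJ)/def2-SVP, gas phase; both barriers count from the minimum at the reactant end of the path. The zero-point energy is the vibrational energy left at absolute zero; the saddle point's share less the starting point's is added to the electronic barrier. A correction of -1.7 kcal/mol leads from this step's barrier of 41.2 kcal/mol in electronic energy to 39.5 kcal/mol with zero-point energy. Over 344 counted steps of the class: a median correction of -1.3 kcal/mol, -1.8 kcal/mol to -0.8 kcal/mol for four in five; this step's correction lies inside that range. With 1.3 kcal/mol taken off, the electronic barrier met the barrier with zero-point energy within 0.5 kcal/mol in at least four of five counted steps; the same serves for a further step of the class. Here: 39.9 kcal/mol with the median correction, 39.5 kcal/mol by the calculation: 0.4 kcal/mol apart, inside the margin.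

How often such an estimate holds was counted on some computed cases of the class; for further cases it may hold less often.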